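`FC(F)[C:7]1=[C:8](Cl)[CH2:1][C:4](=[O:5])[CH2:9]1`

The ring on the left has five members. The carbonyl carbon C4, with its oxygen O5, is flanked by the two methylene carbons C1 and C9. The ring is closed by the alkene carbons C8 and C7, with C8 bonded to C1 and C7 bonded to C9. C8 carries the chlorine atom and C7 carries the difluoromethyl group, so the alkene stands one atom away from the carbonyl carbon on both sides. The step as drawn is `FC(F)[C:7]1=[C:8](Cl)[CH2:1][C:4](=[O:5])[CH2:9]1>>[O+:5]#[C-:4].FC(F)[C:7]([C:8](Cl)=[CH2:1])=[CH2:9]`. The step drawn here, read from left to right, is a cheletropic loss of carbon monoxide from a cyclic ketone to a diene.

Two bonds break, C1-C4 and C9-C4, and both of them end at the carbonyl carbon. C4 leaves the ring with O5, and the double bond between them becomes the triple bond drawn in carbon monoxide, with a formal charge on each atom. In the remaining chain of four carbons, C1-C8 and C7-C9 each rise to a double bond and C8-C7 drops to a single bond. Neither substituent is lost: the chlorine atom stays on C8 and the difluoromethyl group stays on C7. C1 and C9 keep their hydrogens and become the methylene ends of the diene.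

The saddle point and the minima on both sides were optimised at B3LYP-D3(BJ)/def2-SVP, and every other level here is a single point on those geometries. How high is the saddle point above the ketone, and how far does that number differ from level to level? What separates the two sides of the step?

What follows is electronic energy at B3LYP-D3(BJ)/def2-SVP in the gas phase wherever nothing else is named, with each barrier counted from the reactant at its lowest located minimum. The ketone has to pass a barrier in electronic energy above the reactant at its lowest located minimum at B3LYP-D3(BJ)/def2-SVP in the gas phase that comes to 55.6 kcal/mol. The single points open with a barrier in electronic energy above the reactant at its lowest located minimum at M06-2X/6-31G(d)//B3LYP-D3(BJ)/def2-SVP in the gas phase that comes to 56.6 kcal/mol. The second basis set of that family brings a barrier in electronic energy above the reactant at its lowest located minimum at M06-2X/6-311+G(d,p)//B3LYP-D3(BJ)/def2-SVP in the gas phase that comes to 54.9 kcal/mol. The third brings a barrier in electronic energy above the reactant at its lowest located minimum at M06-2X/def2-TZVP//B3LYP-D3(BJ)/def2-SVP in the gas phase that comes to 55.1 kcal/mol. A different level then yields a barrier in electronic energy above the reactant at its lowest located minimum at ωB97X-D/6-311+G(d,p)//B3LYP-D3(BJ)/def2-SVP in the gas phase that comes to 60.8 kcal/mol. The series closes with a barrier in electronic energy above the reactant at its lowest located minimum at ωB97M-V/def2-TZVP//B3LYP-D3(BJ)/def2-SVP in the gas phase that comes to 57.5 kcal/mol.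

Now the two sides of the step. Ketone and products differ by a reaction energy in electronic energy between the separate, relaxed molecules of the two sides at B3LYP-D3(BJ)/def2-SVP in the gas phase that comes to 31.6 kcal/mol. The single points open here with a reaction energy in electronic energy between the separate, relaxed molecules of the two sides at M06-2X/6-31G(d)//B3LYP-D3(BJ)/def2-SVP in the gas phase that comes to 29.3 kcal/mol. Next stands a reaction energy in electronic energy between the separate, relaxed molecules of the two sides at M06-2X/6-311+G(d,p)//B3LYP-D3(BJ)/def2-SVP in the gas phase that comes to 25.3 kcal/mol. Then comes a reaction energy in electronic energy between the separate, relaxed molecules of the two sides at M06-2X/def2-TZVP//B3LYP-D3(BJ)/def2-SVP in the gas phase that comes to 24.7 kcal/mol. The fifth entry is a reaction energy in electronic energy between the separate, relaxed molecules of the two sides at ωB97X-D/6-311+G(d,p)//B3LYP-D3(BJ)/def2-SVP in the gas phase that comes to 31.3 kcal/mol. The sixth is a reaction energy in electronic energy between the separate, relaxed molecules of the two sides at ωB97M-V/def2-TZVP//B3LYP-D3(BJ)/def2-SVP in the gas phase that comes to 26.4 kcal/mol.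

What remains is the shift of each barrier against the level of the geometry, taken in the same order. In electronic energy in the gas phase, the change from B3LYP-D3(BJ)/def2-SVP to M06-2X/6-31G(d)//B3LYP-D3(BJ)/def2-SVP moves the barrier, counted from the reactant at its lowest located minimum, by 1.0 kcal/mol, which counts as about the same. In electronic energy in the gas phase, the change from B3LYP-D3(BJ)/def2-SVP to M06-2X/6-311+G(d,p)//B3LYP-D3(BJ)/def2-SVP moves the barrier, counted from the reactant at its lowest located minimum, by 0.7 kcal/mol, which counts as about the same. In electronic energy in the gas phase, the change from B3LYP-D3(BJ)/def2-SVP to M06-2X/def2-TZVP//B3LYP-D3(BJ)/def2-SVP moves the barrier, counted from the reactant at its lowest located minimum, by 0.5 kcal/mol, which counts as about the same. In electronic energy in the gas phase, the change from B3LYP-D3(BJ)/def2-SVP to ωB97X-D/6-311+G(d,p)//B3LYP-D3(BJ)/def2-SVP raises the barrier, counted from the reactant at its lowest located minimum, by 5.2 kcal/mol. In electronic energy in the gas phase, the change from B3LYP-D3(BJ)/def2-SVP to ωB97M-V/def2-TZVP//B3LYP-D3(BJ)/def2-SVP raises the barrier, counted from the reactant at its lowest located minimum, by 1.9 kcal/mol.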